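`[NH2+]=[C-:4][NH2:8].[O:7]=[CH:3][CH2:10][CH3:6]`

Let me list the bonds. C10-C4 forms. C3-C6 forms. O7-H8 forms. C10-C6 breaks. N8-H8 breaks. That makes three bonds made and two bonds lost in a single reaction step.

Now the structures. One partner is `[NH2+]=[C-:4][NH2:8]`. Its carbon C4 carries a formal negative charge and sits between two nitrogens. N8 holds the hydrogen H8. The other partner is `[O:7]=[CH:3][CH2:10][CH3:6]`, an aldehyde. Its carbonyl carbon C3 is joined to the methylene C10, and C10 is joined to the methyl carbon C6. The product is `[H]/[N:8]=[C:4](\N)[CH2:10][CH:3]([OH:7])[CH3:6]`.

I read the product against the aldehyde. In the product C6 sits on C3, and C10 sits between C4 and C3. The methyl group has moved from C10 to the neighbouring carbon. C10 takes C4 as its new partner. H8 has left N8 and ended on O7, and the carbonyl oxygen has become a hydroxyl oxygen. The bond C3-O7 drops to a single bond, C4-N8 rises to a double bond, and the bond from C4 to the other nitrogen drops to a single bond.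

My questions. Where on the path does the transition state lie? How high is the barrier? Do the carbon shifts and the hydrogen transfer go together or one after the other?

I fix my terms. For the bonds, by bond order is meant the Wiberg bond order in the IAO basis. For the energies, unless something else is named, an energy here is an electronic energy at B3LYP-D3(BJ)/def2-SVP in the gas phase, and a barrier is counted from the complex of the two partners.

I start at the reactant end. I look at the methyl carbon C6 between C10 and C3, and at H8 between N8 and O7. In the calculation, 2% into the stretch of the path in which the bonds change, the electronic energy at B3LYP-D3(BJ)/def2-SVP in the gas phase stands at 31.9 kcal/mol above the complex of the two partners; C10-C4 is 2.55 Å long (bond order 0.05), C3-C6 is 2.20 Å long (0.08), O7-H8 is 1.89 Å long (0.05), C10-C6 is 1.75 Å long (0.84), N8-H8 is 1.02 Å long (0.84).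

Next I want the top of the path. As computed, the transition state comes at 36% of the stretch of the path in which the bonds change. The climb to it is a barrier in electronic energy above the complex of the two partners at B3LYP-D3(BJ)/def2-SVP in the gas phase that comes to 58.4 kcal/mol. The second method, on the same geometry, gives a barrier in electronic energy above the complex of the two partners at ωB97M-V/def2-TZVP//B3LYP-D3(BJ)/def2-SVP in the gas phase that comes to 62.7 kcal/mol.

How does the saddle point stand in terms of the bonds? Here judged by how far the bond changes have come, the transition state is early.

Now the sequence. I take the methyl bond to C10 and its new bond to C3. The calculation finds that along the path C3-C6 lags behind C10-C6. I pin both down: C10-C6 is half changed at 26% of the stretch of the path in which the bonds change, and C3-C6 is half changed at 46% of that stretch.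

Then the hydrogen. I set it against the new carbon bond at C4: along the path O7-H8 lags behind C10-C4. What of the two bonds to H8 themselves? For them, along the path O7-H8 and N8-H8 change together.

Does the path pause anywhere? By its computed profile, the path runs in one stage.

I go to the product end. I look at where H8 now stands between N8 and O7, and at the carbon skeleton around C10. There, 99% into the stretch of the path in which the bonds change, the electronic energy at B3LYP-D3(BJ)/def2-SVP in the gas phase stands at 18.1 kcal/mol below the complex of the two partners; C10-C4 is 1.59 Å long (bond order 0.97), C3-C6 is 1.64 Å long (0.97), O7-H8 is 1.01 Å long (0.69), C10-C6 is 2.52 Å long (0.01), N8-H8 is 1.61 Å long (0.19).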